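`[CH:8]#[N+:6][CH2-:4].COC[CH:2]=[CH2:7]>>COC[C@@H:2]1[CH2:4][N:6]=[CH:8][CH2:7]1`

`CC[C:8]#[N+:6][CH2-:4].COC[CH:2]=[CH2:7]>>CC[C:8]1=[N:6][CH2:4][C@@H:2](COC)[CH2:7]1`

The two reactions drawn here belong to one class: read from left to right, each is a 1,3-dipolar cycloaddition of a nitrile ylide to an alkene.

Same in the hydrogen member and the ethyl member: the alkene partner, allyl methyl ether. Its double bond joins C2 and C7; C7 is a terminal methylene, and C2 carries the methoxymethyl chain. Also the same: the ylide's three-atom backbone of C8, N6 and C4. C8 is triply bonded to N6, N6 carries the formal plus charge, and C4 is a methylene with the formal minus charge.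

Two bonds form in both reactions: C8-C7 forms and C4-C2 forms. The ylide's two ends each attach to one alkene carbon, C8 to the methylene end and C4 to the substituted end. Nothing breaks as drawn: C7-C2 drops to a single bond, the link between C8 and N6 goes from triple to double, and the formal charges disappear.

The one change is the group on C8: a hydrogen in the hydrogen member, an ethyl group in the ethyl member. That group sits directly on a reacting atom, one that gains a bond to C7.

Each product is a five-membered ring holding one nitrogen, a cyclic imine. The group from C8 stays on the imine carbon, and the methoxymethyl chain stays on C2, a stereocentre as drawn.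

The two barriers have the same kind of zero: the separated molecules; electronic energy and the gas phase apply to every barrier here; one set of geometries, from B3LYP-D3(BJ)/def2-SVP, serves both levels; a gap is called only where it is larger than 1.0 kcal/mol.

At M06-2X/def2-TZVP one finds a barrier of 7.2 kcal/mol for the hydrogen member and of 6.1 kcal/mol for the ethyl member, a gap of 1.1 kcal/mol with the ethyl member as the lower.

The hydrogen member's barrier stands at 7.3 kcal/mol and the ethyl member's at 6.0 kcal/mol at ωB97M-V/def2-TZVP, a gap of 1.3 kcal/mol with the ethyl member as the lower.

The hydrogen member's barrier moves by +0.1 kcal/mol from M06-2X/def2-TZVP to ωB97M-V/def2-TZVP, the ethyl member's by -0.1 kcal/mol: the gap (the ethyl member's barrier less the hydrogen member's) goes from -1.1 kcal/mol to -1.3 kcal/mol and so moves by 0.2 kcal/mol.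

For the 72 pairs counted in this class, which 93 reactions make up, the median size of a barrier's move is 0.3 kcal/mol, that of a gap's move 0.2 kcal/mol; 0.4 kcal/mol or less is the move of eight gaps in ten; 62 of the pairs have a gap that is called at M06-2X/def2-TZVP: at ωB97M-V/def2-TZVP the order is kept in 59 of these, turned round in none and too close to call in 3; this pair is among those counted.

Turning to a further pair of the class, the estimate of the gap at ωB97M-V/def2-TZVP is the gap at M06-2X/def2-TZVP, to within 0.4 kcal/mol in eight cases of ten; a single barrier moves further, though by less than twice as much: 0.3 kcal/mol in the median against 0.2 kcal/mol; what is counted is what the change of level does to a pair's gap, not the error of either level.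

The gap of this pair moves by 0.2 kcal/mol, which lies within the 0.4 kcal/mol that covers eight cases of ten; the pair's order holds: the ethyl member has the lower barrier at M06-2X/def2-TZVP and at ωB97M-V/def2-TZVP.

How often such an estimate holds was counted on some computed cases of the class; for further cases it may hold less often.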